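`O=[S@:5]1[O:3][CH2:2][CH:9]=[CH:8][C@@H:6]1Cc1ccccc1`

A benzyl group sits on C6, the ring carbon bonded to the sulfur S5, in the step `O=[S@:5]1[O:3][CH2:2][CH:9]=[CH:8][C@@H:6]1Cc1ccccc1>>O=[S:5]=[O:3].c1ccc(C/[CH:6]=[CH:8]/[CH:9]=[CH2:2])cc1`.

As drawn, from left to right, this step is a retro-hetero-Diels-Alder loss of sulfur dioxide from a sultine to a diene.

What is the molecule on the left? It is a sultine, a six-membered ring of one sulfur, one oxygen and four carbons. S5 is bonded to C6 and to O3, and it carries a doubly bonded oxygen outside the ring. O3 is joined to the methylene carbon C2, and C2 to C9. A double bond links C9 to C8, and C8 is the neighbour of C6. Besides the benzyl group, C6 bears one hydrogen, and both C6 and S5 are drawn as stereocentres.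

What stands on the right? There are two separate molecules: sulfur dioxide, which holds S5 and O3, and an open-chain diene on the four carbons C2, C9, C8 and C6, with the benzyl group at the C6 end. Neither C6 nor S5 is a stereocentre on this side, and the double bond at C6 is drawn trans.

Which bonds are gone, and which are new? No pair of atoms is newly joined. C6-S5 breaks and C2-O3 breaks, and the ring opens. C6-C8 rises to a double bond, C9-C2 rises to a double bond, and O3-S5 rises to a double bond, while C8-C9 drops to a single bond.

Only the level of the energy changes: the geometries are those of B3LYP-D3(BJ)/def2-SVP; all energies are electronic energies in the gas phase; each reaction energy is taken between the separate, relaxed molecules of the two sides.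

For this step the calculation gives a reaction energy of 15.0 kcal/mol at B3LYP-D3(BJ)/def2-SVP and of 7.8 kcal/mol at ωB97M-V/def2-TZVP: the reaction energy shifts by -7.2 kcal/mol.

Within the class, over 326 counted steps, the same change of level shifts the reaction energy by -5.8 kcal/mol in the median, by -6.9 kcal/mol to -4.1 kcal/mol in eight of ten; among those counted, this step lies under that span.

For a further step in this class, the class's rule gives its reaction energy at ωB97M-V/def2-TZVP as the one at B3LYP-D3(BJ)/def2-SVP less 5.8 kcal/mol, usually to within 1.7 kcal/mol (how far the span above reaches from its median); what the margin covers is the shift's spread among the counted steps, not the error of either level.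

Worked on this step, 15.0 kcal/mol less 5.8 kcal/mol makes 9.2 kcal/mol; at ωB97M-V/def2-TZVP the calculation gives 7.8 kcal/mol, a gap of 1.4 kcal/mol, inside the margin; a step beyond the span's end nearer the median can still lie inside the margin, which is the span's longer side.

How often such an estimate holds was counted on some computed cases of the class; for further cases it may hold less often.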